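`CC(=O)c1ccc([C:1](=O)[O:4]/[CH:9]=[CH:5]\[C:2](C)=[O:8])cc1>>CC(=O)c1ccc([C:1](=O)[O:8]/[C:2](C)=[CH:5]\[CH:9]=[O:4])cc1`

`C[C:2](=[O:8])/[CH:5]=[CH:9]\[O:4][C:1](=O)c1ccccc1F>>C/[C:2]([O:8][C:1](=O)c1ccccc1F)=[CH:5]/[CH:9]=[O:4]`

Taken from left to right as drawn, the one reaction is a 1,5-shift of an acyl group between the two oxygens of an enol ester of a 1,3-dicarbonyl compound and so is the other.

One thing separates the two sides of each drawing: which oxygen holds the acyl carbon C1. This is the case in the 4-acetylphenyl member and in the 2-fluorophenyl member alike. On the left-hand side of each reaction, O4 joins C1 to C9, C9 is double-bonded to C5, and C5 is joined to C2. C2 bears a methyl group and is double-bonded to O8, which makes that end a ketone. On the right-hand side, O8 joins C1 to C2, C2 is double-bonded to C5, and C5 is joined to C9. C9 is double-bonded to O4, which makes that end an aldehyde.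

In both reactions the bond O8-C1 forms and the bond O4-C1 breaks. C2-C5 rises to a double bond, and so does C9-O4. O8-C2 drops to a single bond, and so does C5-C9.

The one group changed from one member to the other is the aryl ring on C1. The 4-acetylphenyl member has an acetyl group in the para position of that ring, and the 2-fluorophenyl member has a fluorine in the ortho position. On both sides of each reaction this ring stands directly on C1, an atom whose bonds change. From the ring, O4 on the left and O8 on the right lie two bonds off, through C1.

A difference of 1.0 kcal/mol or less is too close to call; above that, the lower reaction energy is the more negative or less positive one; the four reaction energies are electronic energies, computed for the gas phase; structures are not part of the comparison: reactants and products are those optimised at B3LYP-D3(BJ)/def2-SVP for both levels; either member's reaction energy is a difference between the reactant and the product, each at its lowest located minimum: right-hand side less left-hand side.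

At B3LYP-D3(BJ)/def2-SVP the 4-acetylphenyl member shows a reaction energy of 3.5 kcal/mol, the 2-fluorophenyl member one of 3.1 kcal/mol; with a difference of 0.4 kcal/mol no lower member is named.

At ωB97M-V/def2-TZVP the reaction energy of the 4-acetylphenyl member is 5.4 kcal/mol and that of the 2-fluorophenyl member 2.9 kcal/mol; the difference comes to 2.5 kcal/mol, and the lower value belongs to the 2-fluorophenyl member.

The difference, the 2-fluorophenyl member's reaction energy less the 4-acetylphenyl member's, is itself a reaction energy: that of a formal exchange, the 2-fluorophenyl member's reaction run forwards and the 4-acetylphenyl member's run backwards.

On going from B3LYP-D3(BJ)/def2-SVP to ωB97M-V/def2-TZVP the reaction energy of the 4-acetylphenyl member shifts by +1.9 kcal/mol, the one of the 2-fluorophenyl member by -0.2 kcal/mol; that takes the difference from -0.4 kcal/mol to -2.5 kcal/mol: a change of 2.1 kcal/mol.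

From 234 reactions of this class 310 pairs were formed and counted: the median shift of a reaction energy is 0.3 kcal/mol in size, the median change of a difference 0.3 kcal/mol; eight in ten differences change by 0.8 kcal/mol or less; a lower member is named at B3LYP-D3(BJ)/def2-SVP in 83 pairs; at ωB97M-V/def2-TZVP that member stays lower in 56, gives way in none, and the call is too close in 27; this pair was itself counted.

Given a further pair from this class, the difference at ωB97M-V/def2-TZVP can be put equal to the one at B3LYP-D3(BJ)/def2-SVP, a rule that is off by 0.8 kcal/mol or less eight times out of ten; the lower member stays the lower in 56 of 83 pairs that can be ranked; here the difference is no steadier than a single reaction energy, whose median shift is 0.3 kcal/mol against 0.3 kcal/mol; agreement between the two settings is counted; the accuracy of either level is a separate matter.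

The rule, applied to this pair, misses by 2.1 kcal/mol, outside the 0.8 kcal/mol allowed; the call is too close at B3LYP-D3(BJ)/def2-SVP; at ωB97M-V/def2-TZVP the lower reaction energy belongs to the 2-fluorophenyl member.

How often such an estimate holds was counted on some computed cases of the class; for further cases it may hold less often.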